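`C[C:9]1(C)[S:4][CH:6]=[CH:5][CH:7]=[C:8]1C(=O)C(F)(F)F>>C[C:9](C)=[C:8](C(=O)C(F)(F)F)/[CH:7]=[CH:5]\[CH:6]=[S:4]`

`C[C:9]1(C)[CH:8]=[CH:7][CH:5]=[CH:6][S:4]1>>C[C:9](C)=[CH:8]/[CH:7]=[CH:5]\[CH:6]=[S:4]`

Read from left to right, both reactions drawn here are of one class: each is a six-electron ring opening of a 2H-thiopyran, in which the bond from sulfur to the saturated ring carbon breaks, to an open-chain thiocarbonyl compound with a cis middle double bond.

The ring skeleton stays the same in the trifluoroacetyl member and the hydrogen member: each reactant is a six-membered ring of one sulfur atom and five carbon atoms, with two methyl groups on its one saturated carbon. In both, S4 is bonded to C6 and to the saturated carbon C9, and C9 is bonded to C8. One ring double bond joins C6 and C5, the other joins C7 and C8, and the single bond C5-C7 lies between them. The reaction breaks S4-C9, and no bond forms between atoms that were unbonded. S4-C6, C9-C8 and C7-C5 each rise to a double bond, whereas C8-C7 and C5-C6 each drop to a single bond. The one group that is changed stands on C8. The trifluoroacetyl member carries there a carbonyl carbon bearing a trifluoromethyl group; the hydrogen member carries a hydrogen atom. C8 is directly bonded to C9, the carbon at one end of the breaking bond. Each product is an open chain with S4 as a terminal thiocarbonyl sulfur on C6 and with the two methyl groups on C9 at the far end. The group on C8 stays in place on the chain.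

Gaps of 1.0 kcal/mol or less are left uncalled; the zero of both barriers is the reactant at its lowest located minimum; electronic energy and the gas phase hold for every barrier here; the geometries come from B3LYP-D3(BJ)/def2-SVP for both levels.

At M06-2X/def2-TZVP the calculation gives 28.7 kcal/mol for the trifluoroacetyl member and 29.6 kcal/mol for the hydrogen member: the two lie 0.9 kcal/mol apart, too close to call.

The barriers at ωB97M-V/def2-TZVP are 29.3 kcal/mol for the trifluoroacetyl member and 30.9 kcal/mol for the hydrogen member: the trifluoroacetyl member has the lower one, by 1.6 kcal/mol.

Between M06-2X/def2-TZVP and ωB97M-V/def2-TZVP the two barriers move by +0.6 kcal/mol (the trifluoroacetyl member) and +1.3 kcal/mol (the hydrogen member); the gap, the hydrogen member's barrier less the trifluoroacetyl member's, goes from +0.9 kcal/mol to +1.6 kcal/mol: a move of 0.7 kcal/mol.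

Among 263 counted pairs that 242 reactions of the class form, the same change of level moves a barrier by 1.2 kcal/mol in the median and a pair's gap by 0.2 kcal/mol, sizes without sign; eight of ten gaps move by 0.4 kcal/mol or less; among the 154 pairs with a called gap at M06-2X/def2-TZVP the order is the same at ωB97M-V/def2-TZVP for 148, the other way round for none and too close to call for 6; this pair is among those counted.

Turning to a further pair of the class, the gap at M06-2X/def2-TZVP carries over to ωB97M-V/def2-TZVP as it is, within 0.4 kcal/mol in eight cases of ten; a barrier by itself moves by 1.2 kcal/mol in the median, at least twice as far as a gap (0.2 kcal/mol); none of these numbers says how accurate either level is.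

The gap of this pair moves by 0.7 kcal/mol, which lies beyond the 0.4 kcal/mol of eight in ten; the order of the two is too close to call at M06-2X/def2-TZVP and called at ωB97M-V/def2-TZVP, with the trifluoroacetyl member the lower.

How often such an estimate holds was counted on some computed cases of the class; for further cases it may hold less often.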